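Let us put the step on the board: `c1([C:3](n2cncn2)=[CH2:1])c(cccc1)OC[C@H](O)CNC(C)C.C[CH:2]C>>[C@H](COc1ccccc1[C:3](n1cncn1)[CH2:1][CH:2](C)C)(CNC(C)C)O`. On the alkene of the substrate, C1 is a methylene carbon that carries only hydrogens. C3 carries the aryl ring and a triazole ring, the latter bonded through a ring nitrogen. The aryl ring has an ether chain on the carbon next to the one bonded to C3. C2 is the radical carbon of the isopropyl radical and carries two methyl groups. What happens here is an attack of a carbon radical on the methylene end of a vinyl arene. So C1-C2 forms, C1-C3 turns into a single bond, and the product is drawn with its radical centre on C3.

The forecaster reasoned that attack at C1 should be easy with only hydrogens on that carbon. It reasoned that the new radical at C3 would gain delocalization from the aryl ring and the triazole. The forecaster thought that the ortho alkoxy chain would twist the aryl ring and cost a little of that stabilization. The forecaster argued that a nucleophilic isopropyl radical and an inductively withdrawing triazolyl group should lower the barrier further. The forecaster concluded that a clearly exothermic addition should have an early transition state with a long forming bond. The forecaster reasoned that the free energy barrier should exceed the electronic climb because soft motions of the two partners would tighten at the transition state.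

Now we look at the transition state. The computed structure shows C1-C2 measuring 2.33 Å in the transition state. The forecast of 2.32 Å for C1-C2 came out 0.01 Å too short. For the carbon-carbon double bond of the substrate we set three pictures side by side: C1-C3 at 1.33 Å at the path's reactant end, C1-C3 at 1.35 Å at the saddle point and C1-C3 at 1.49 Å at the product end of the path. In the product the new bond shows a C1-C2 distance of 1.54 Å at the product end.

How high is the climb? For the energies, numbers mean gas-phase free energy (low modes treated after Grimme, 298 K, 1 atm), counted from the partners' complex. OrbMol v2 (a neural network potential) supplied both geometries and energies. On this footing the computation shows a barrier of 9.1 kcal/mol. The blind forecast of 8.5 kcal/mol for the barrier ended up 0.6 kcal/mol too low. For the step as a whole we have a -22.6 kcal/mol reaction energy from one end of the path to the other. The start is one located arrangement of the partners, in one conformer, which need not be the lowest. The potential was built to copy ωB97M-V with def2-TZVPD.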